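`C[C-:9](O)/[NH+:2]=[CH:6]\[C:1](C)(N)[CH3:3]`

On C1 sit two methyl groups, an amino group and C6, and on C9 sit a methyl group, a hydroxyl group and N2, in the step `C[C-:9](O)/[NH+:2]=[CH:6]\[C:1](C)(N)[CH3:3]>>C[C:9](O)([NH:2]/[CH:6]=[C:1](/C)N)[CH3:3]`. Sorted by what happens to the bonds, this step stands with steps that start from one molecule, from a public data set, recomputed alike, in which likewise a carbon-carbon bond forms, a carbon-carbon bond breaks, a carbon-carbon single bond becomes a double bond and a carbon-nitrogen double bond becomes a single bond. Of a structure only the changing bonds, and which of them have an atom in common, decide on membership; 9 non-hydrogen atoms is the largest member's size. The reactant is one open chain that runs through C9, N2, C6 and C1. C9 carries a formal negative charge. N2 bears one hydrogen and a formal positive charge, and it is drawn with a double bond to C6, which also bears one hydrogen. C1 is a saturated carbon with four single bonds, and one of its two methyl groups is the labelled C3. That methyl group changes its place: C3-C1 breaks, C9-C3 forms, and C3 passes from one end of the chain to the other. C1-C6 rises to a double bond. The product carries no formal charge. In it, C9 is a saturated carbon with two methyl groups, the hydroxyl group and N2, N2 has single bonds to C9 and C6, and C1 bears its remaining methyl group and the amino group on the new double bond. Gas phase, electronic energies, barriers from the minimum at the reactant end of the path; the geometries come from B3LYP-D3(BJ)/def2-SVP. This step's barrier is 49.0 kcal/mol at B3LYP-D3(BJ)/def2-SVP and 49.4 kcal/mol at ωB97M-V/def2-TZVP: it moves by +0.4 kcal/mol. Its class, 38 steps computed alike, has a median of +0.7 kcal/mol for that change, with eight of ten from -3.6 kcal/mol to +3.0 kcal/mol: this step lies inside that span. The class's median move, +0.7 kcal/mol, is smaller than the allowance, so it is the allowance that counts; for a next step of this class computed alike, add the class's median to its barrier at B3LYP-D3(BJ)/def2-SVP and allow 4.3 kcal/mol either way for the barrier at ωB97M-V/def2-TZVP: in the class itself that held for eight of ten or more of the steps. If nothing is added, this step's barrier at B3LYP-D3(BJ)/def2-SVP is 0.4 kcal/mol off the one at ωB97M-V/def2-TZVP; with the median added the sum reads 49.7 kcal/mol and misses by 0.3 kcal/mol: within the allowance. This step is itself among the 38 steps counted.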